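The bonds to be made and broken are read from the labels of `O[C:5](O)=[O:8].N=[C:1](N)[NH2:3]>>[H]/N=[C:1](/N)[O:8][C:5](O)(O)[NH2:3]`. The steps of its class are taken from two public data sets and computed anew: those in which the same pattern of bonds between the same elements forms, breaks and changes in order.

What are the two molecules? `[O:8]=[C:5](O)O` is carbonic acid. Its carbon C5 is bonded to three oxygens: two hydroxyl groups, which carry no label, and O8, joined to C5 by a double bond. `N=[C:1](N)[NH2:3]` is guanidine. Its carbon C1 is bonded to three nitrogens: an imine nitrogen, joined to C1 by a double bond, an unlabelled amino group, and the amino nitrogen N3, which bears two hydrogens. Neither molecule holds a ring, and neither carries a formal charge.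

Which bonds change, and how? Two bonds form: C5-N3 and O8-C1. One bond breaks: C1-N3. C5-O8 drops to a single bond. N3 thus leaves C1 for C5, while O8 stays on C5 and gains C1 as a second neighbour.

Which atoms stay as they are? The two hydroxyl groups remain on C5, and the imine nitrogen and the unlabelled amino group remain on C1. N3 keeps its two hydrogens, and no hydrogen passes from one atom to another.

What do the reacting atoms form at the saddle point? C1, N3, C5 and O8 form a ring of four atoms there.

What is new in the product? In `[H]/N=[C:1](/N)[O:8][C:5]([NH2:3])(O)O` the two molecules have become one, linked through O8, which now bridges C1 and C5. C5 bears four single bonds, to three oxygens and to N3. C1 bears O8 where N3 stood.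

Barriers from the separated molecules, in electronic energy, in the gas phase, on geometries optimised at B3LYP-D3(BJ)/def2-SVP. Between M06-2X/def2-TZVP and ωB97M-V/def2-TZVP this step's barrier moves by -1.0 kcal/mol: from 57.3 kcal/mol to 56.3 kcal/mol. Among the 121 steps of its class computed alike the median move is -1.0 kcal/mol; between -2.4 kcal/mol and -0.1 kcal/mol lie eight of ten: this step lies inside that span. Add the class's median to a barrier at M06-2X/def2-TZVP: in eight of ten or more of these steps the sum lay within 1.4 kcal/mol of the barrier at ωB97M-V/def2-TZVP; on a next step of the class allow for as much. For this step the sum is 56.3 kcal/mol and the barrier at ωB97M-V/def2-TZVP 56.3 kcal/mol: 0.0 kcal/mol apart, within the allowance; taken as it is, the barrier at M06-2X/def2-TZVP misses that at ωB97M-V/def2-TZVP by 1.0 kcal/mol; this step is one of the 121 steps counted.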